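`C[N+:3](C)([O-:5])[CH2:9][CH:8]1CCCC1>>C[N:3](C)[OH:5].C1CC[C:8](=[CH2:9])C1`

As drawn, the reactant is an amine oxide: a nitrogen with two methyl groups and an oxide oxygen, joined through a methylene group to a cyclopentane ring. H8-O5 forms, H8-C8 breaks and C9-N3 breaks, and C8-C9 rises to a double bond. The products are a hydroxylamine and a cyclopentane with a methylene group outside the ring.

For the hydroxylamine and the alkene, where the path ends, the product molecules lie side by side in one complex.

The IAO charges on the named atoms, at B3LYP-D3(BJ)/def2-SVP, in e, each at the reactant end of the path, at the transition state and at the product end: H8 0.16, 0.24, 0.35; C8 -0.12, -0.15, 0.04; C9 -0.14, -0.21, -0.34; N3 0.29, 0.12, -0.09; O5 -0.71, -0.49, -0.48.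

N3 is the ammonium nitrogen of the drawing, with a formal positive charge, bonded to two methyl groups, to the oxide oxygen and to the methylene carbon C9. In the calculation, the largest shift toward negative charge among the named atoms on the way to the transition state is N3's: 0.17 e.

O5 is the oxide oxygen, drawn with a formal negative charge and bonded to N3 alone in the reactant. On this atom the computed charges show that among the named atoms O5 has become more positive by 0.22 e on the way to the transition state, more than any other.

By the transition state about half of the shift in charge on the named atoms has taken place.

Once more in the order reactant end of the path, transition state, product end, the bonds that change have these Wiberg orders (IAO basis, at B3LYP-D3(BJ)/def2-SVP): H8-O5 0.02, 0.41, 0.82; H8-C8 0.90, 0.46, 0.03; C9-N3 0.90, 0.40, 0.00; C8-C9 1.01, 1.35, 1.89.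

H8 is the hydrogen on the ring carbon C8, the carbon that carries the side chain. N3 is no end of H8-O5 or of H8-C8; it sits next to H8-O5, bonded to O5. The transition state has a single imaginary frequency of 1028i cm-1; of the stretching of the three forming and breaking bonds in that mode H8-O5 and H8-C8 make up the largest shares, 52% and 48%.

For the passage of H8 from carbon to the oxide oxygen and the release of the amine group, the calculation gives a barrier in electronic energy above the reactant at its lowest located minimum at ωB97M-V/def2-TZVP//B3LYP-D3(BJ)/def2-SVP in the gas phase that comes to 28.5 kcal/mol.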